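The oxazol-2-yl member is `O=[C:6]1[C@@H:5]2[CH:1]=[CH:7][C@H:9]([O:11]1)[CH:4]=[C:10]2c1ncco1>>O=[C:6]=[O:11].c1coc(-[c:10]2[cH:5][cH:1][cH:7][cH:9][cH:4]2)n1`, and the hydrogen member is `O=[C:6]1[C@H:5]2[CH:1]=[CH:7][C@@H:9]([O:11]1)[CH:4]=[CH:10]2>>O=[C:6]=[O:11].[cH:5]1[cH:1][cH:7][cH:9][cH:4][cH:10]1`. The two reactions shown share their class: either one, taken from left to right as drawn, is a retro-Diels-Alder loss of carbon dioxide from the bicyclic adduct of a 2-pyrone and an alkyne.

Both members share one frame. The left-hand side is a single bicyclic lactone with bridgeheads C5 and C9: the six carbons C5, C1, C7, C9, C4 and C10 form a ring, and C6 and O11 span it as a two-atom bridge, with a carbonyl oxygen on C6. Each right-hand side holds two molecules: carbon dioxide, built from C6, O11 and that carbonyl oxygen, and a benzene ring built from the six ring carbons. The bonds C5-C6 and C9-O11 break. O11-C6 rises to a double bond. C1-C7 and C10-C4, drawn double on the left-hand side, lose double-bond character, while C5-C1, C5-C10, C7-C9 and C9-C4 gain it as bonds of the benzene ring.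

The one changed group stands on C10. In the hydrogen member it is a hydrogen atom, and the right-hand product is benzene. In the oxazol-2-yl member it is an oxazole ring attached through the carbon between its nitrogen and oxygen, and the benzene ring keeps that group on C10. On each side, C10 is an end of C5-C10 and C10-C4, and it is next to C5, the atom that gives up C5-C6.

One definition serves both members: right-hand side less left-hand side, taken between the separate, relaxed molecules of the two sides; reactants and products keep the structures optimised at B3LYP-D3(BJ)/def2-SVP, where their harmonic frequencies are computed as well; only the kind of energy changes; level and medium stay B3LYP-D3(BJ)/def2-SVP and the gas phase; which member has the lower, that is the more negative, reaction energy is said only for differences above 1.0 kcal/mol; in the free energies the temperature is 298.15 K and each molecule is an ideal gas at 1 atm; two product molecules have more free motion than the one reactant had, and only the free energy counts that gain of entropy. For the reaction energy in electronic energy the calculation returns -48.3 kcal/mol for the oxazol-2-yl member and -50.0 kcal/mol for the hydrogen member; the hydrogen member's reaction energy is the lower of the two, by 1.7 kcal/mol. The oxazol-2-yl member's reaction energy in free energy amounts to -61.6 kcal/mol, the hydrogen member's to -61.7 kcal/mol, 0.1 kcal/mol from each other: no lower member is named. Subtracting the oxazol-2-yl member's reaction energy from the hydrogen member's gives the energy of a formal exchange: the hydrogen member's reaction forwards, the oxazol-2-yl member's backwards. On going from electronic energy to free energy the reaction energy of the oxazol-2-yl member shifts by -13.3 kcal/mol, the one of the hydrogen member by -11.7 kcal/mol; that takes the difference from -1.7 kcal/mol to -0.1 kcal/mol: a change of 1.6 kcal/mol. The count for this class covers 326 pairs built from 245 reactions: by size, reaction energies shift by 13.4 kcal/mol in the median and differences change by 0.4 kcal/mol; eight in ten differences change by no more than 0.8 kcal/mol; a lower member can be named in electronic energy in 247 pairs: in free energy the same member is lower in 213, the other in none, and the call is too close in 34; this pair was itself counted. For one more pair from the class, carry the difference in electronic energy over unchanged; eight times out of ten the difference in free energy lies within 0.8 kcal/mol of that; the ranking is kept in 213 of 247 ranked pairs; for a single reaction energy the median shift is 13.4 kcal/mol, two times the difference's 0.4 kcal/mol or more; the 0.8 kcal/mol reflects how the differences scatter, not how accurate the harmonic treatment is. This pair's own difference changes by 1.6 kcal/mol between the two settings, outside the rule's 0.8 kcal/mol; in electronic energy the lower reaction energy belongs to the hydrogen member; in free energy the call is too close.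

How often such an estimate holds was counted on some computed cases of the class; for further cases it may hold less often.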